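`C[C:3]#[N+:9][CH2-:2].CCO[C:8](C)=[CH2:4]>>CCO[C@@:8]1(C)[C:3](C)=[N:9][CH2:2][CH2:4]1`

`C[C:3]#[N+:9][CH2-:2].C[C:8](C1CC1)=[CH2:4]>>C[C:3]1=[N:9][CH2:2][CH2:4][C@:8]1(C)C1CC1`

Taken from left to right as drawn, each of the two reactions is a 1,3-dipolar cycloaddition of a nitrile ylide to an alkene.

One group is all that separates these two drawings: the ethoxy member has an ethoxy group on the alkene, and the cyclopropyl member has a cyclopropyl group in that spot. On the left-hand side of each reaction stand two molecules, the nitrile ylide and the alkene. The ylide is the same in both: a methyl-bearing carbon C3, then N9, then the methylene end C2. In each alkene, the double bond joins the methylene carbon C4 to C8. On the right-hand side of each reaction stands one neutral molecule. That product is a five-membered ring with one nitrogen in it. For both members, the right-hand side has two bonds that the left-hand side lacks, C3-C8 and C2-C4. C8-C4 drops to a single bond. The triple bond of the ylide appears as a double bond in the ring, and the formal charges on N9 and C2 are gone. The changed group sits directly on C8, an atom whose bonds change, on both sides of the reaction. The ethoxy group is attached through its oxygen, the cyclopropyl group through a ring carbon. On the left, C8 is an alkene carbon; on the right, it is a ring atom bonded to C3 and C4.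

The four reaction energies are electronic energies, computed at B3LYP-D3(BJ)/def2-SVP; the same structures, those optimised in the gas phase, are used in both media; a reaction energy is, for both members, the difference between the separate, relaxed molecules of the two sides, left-hand side subtracted from right-hand side; lower means more negative or less positive, and a lower member is named only where the two differ by more than 1.0 kcal/mol.

The reaction energies in the gas phase are -65.2 kcal/mol (the ethoxy member) and -69.1 kcal/mol (the cyclopropyl member): a difference of 3.9 kcal/mol, and the cyclopropyl member lies lower.

In a conductor-like polarizable continuum model of toluene the reaction energy of the ethoxy member is -65.1 kcal/mol and that of the cyclopropyl member -69.1 kcal/mol, so that the cyclopropyl member lies 4.0 kcal/mol lower.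

Run the cyclopropyl member's reaction forwards and the ethoxy member's backwards, on paper: the energy of that exchange is the cyclopropyl member's reaction energy less the ethoxy member's.

From the gas phase to the conductor-like model of toluene, +0.1 kcal/mol is the shift of the ethoxy member's reaction energy and 0.0 kcal/mol that of the cyclopropyl member's; the difference between the two changes by 0.1 kcal/mol, from -3.9 kcal/mol to -4.0 kcal/mol.

For this class the count runs over 328 pairs, which draw on 315 reactions: one reaction energy shifts by 0.3 kcal/mol and a pair's difference by 0.2 kcal/mol (median sizes); in eight pairs out of ten the difference changes by 0.3 kcal/mol at most; a lower member is named in the gas phase in 225 pairs; in the conductor-like model of toluene that member stays lower in 220, gives way in none, and the call is too close in 5; the pairs counted for the class include this pair.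

For a pair of the class that was not counted, take the difference as it stands in the gas phase and use that value in the conductor-like model of toluene: eight pairs out of ten stay within 0.3 kcal/mol; the ranking is kept in 220 of 225 ranked pairs; for a single reaction energy the median shift is 0.3 kcal/mol: above a difference's 0.2 kcal/mol, yet under twice that; the accuracy of the continuum model is not what these counts test.

Held against that rule, this pair's difference changes by 0.1 kcal/mol, within the rule's 0.3 kcal/mol; the ranking is the same both times: the cyclopropyl member lies lower in the gas phase and in the conductor-like model of toluene.

How often such an estimate holds was counted on some computed cases of the class; for further cases it may hold less often.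

On the same geometries the more reliable ωB97M-V/def2-TZVP gives gas-phase reaction energies of -72.4 kcal/mol for the ethoxy member and -76.4 kcal/mol for the cyclopropyl member.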